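`c1cc([C@@H:4]2[CH:1]=[CH:9][CH2:3][N:6]=[N:7]2)co1>>c1cc(/[CH:4]=[CH:1]\[CH:9]=[CH2:3])co1.[N:7]#[N:6]`

`Fc1ccccc1[C@H:4]1[CH:1]=[CH:9][CH2:3][N:6]=[N:7]1>>Fc1ccccc1/[CH:4]=[CH:1]\[CH:9]=[CH2:3].[N:6]#[N:7]`

Read from left to right, both reactions drawn here are of one class: each is a retro-Diels-Alder loss of dinitrogen from a 3,6-dihydropyridazine to a diene.

What stays the same in the 3-furyl member and the 2-fluorophenyl member is the reacting ring. It has six members, four carbons and two nitrogens, running C4, C1, C9, C3, N6, N7 and closing through the C4-N7 bond. C1-C9 and N6-N7 are drawn as double bonds, and C3 is a methylene carbon. In each reaction two bonds break, C4-N7 and C3-N6, and the ring opens in the same step. As drawn, C4-C1 rises to a double bond, C9-C3 rises to a double bond, C1-C9 drops to a single bond, and N6-N7 becomes the triple bond of dinitrogen. The one group that is changed sits on C4, an atom whose bond to N7 breaks. The 3-furyl member carries a furan ring there, and the 2-fluorophenyl member carries a benzene ring with fluorine on the carbon next to the point of attachment. The products of each reaction are dinitrogen and a diene, a chain of the four carbons C4, C1, C9 and C3, drawn cis at C4-C1, with the changed group on C4 and a methylene end at C3.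

The barriers are told in electronic energy, in the gas phase; at 1.0 kcal/mol or less a gap counts as too close to call; no structure is optimised anew for either level: the geometries are those of B3LYP-D3(BJ)/def2-SVP; either member's barrier starts from the reactant at its lowest located minimum.

At B3LYP/def2-SVP the calculation gives 8.9 kcal/mol for the 3-furyl member and 10.2 kcal/mol for the 2-fluorophenyl member, a gap of 1.3 kcal/mol with the 3-furyl member as the lower.

At B3LYP-D3(BJ)/def2-SVP, the 3-furyl member has a barrier of 8.5 kcal/mol and the 2-fluorophenyl member one of 9.8 kcal/mol: the 3-furyl member has the lower one, by 1.3 kcal/mol.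

Between B3LYP/def2-SVP and B3LYP-D3(BJ)/def2-SVP the two barriers move by -0.4 kcal/mol (the 3-furyl member) and -0.4 kcal/mol (the 2-fluorophenyl member): taken as the 2-fluorophenyl member's barrier less the 3-furyl member's, the gap is +1.3 kcal/mol before the change and after, no move to the tenth.

Across 315 counted pairs of 253 reactions in this class, a barrier's move has a median size of 0.4 kcal/mol, a gap's move one of 0.3 kcal/mol, and eight of ten gaps move by no more than 0.8 kcal/mol; of the 159 pairs whose gap is called at B3LYP/def2-SVP, the order is kept at B3LYP-D3(BJ)/def2-SVP by 128, turned round by 1 and too close to call for 30; this pair is among those counted.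

Turning to a further pair of the class, what the gap is at B3LYP/def2-SVP serves as the estimate at B3LYP-D3(BJ)/def2-SVP, and 0.8 kcal/mol is what eight of ten keep within; against a gap's 0.3 kcal/mol, a barrier's own median move is 0.4 kcal/mol: more, but not twice as much; what is counted is how the change of level carries through a pair, not the error of either level.

This pair's gap moves by 0.0 kcal/mol, within the 0.8 kcal/mol that eight of ten keep; the order of the two holds, with the 3-furyl member the lower at B3LYP/def2-SVP as at B3LYP-D3(BJ)/def2-SVP.

How often such an estimate holds was counted on some computed cases of the class; for further cases it may hold less often.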